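Let us begin with what the forecaster could see and what it could not. It could not see any number of the calculation. It could see the structures, the bonds that change, the level and the medium. We write the step on the board as `C/[N+:6]([CH2-:3])=[CH:4]\C.C[C:9](C)=[CH:1]CC#N>>C[N:6]1[CH2:3][C@H:1](CC#N)[C:9](C)(C)[C@H:4]1C`. As drawn, from left to right, this step is a 1,3-dipolar cycloaddition of an azomethine ylide to an alkene. Partner A is `[CH2-:3]/[N+:6](C)=[CH:4]/C`, which bears C3, C4 and N6, and partner B is `C[C:9](C)=[CH:1]CC#N`, which bears C1 and C9.

Let us read the drawing. In partner A, N6 carries a methyl group and stands between C3, a methylene end, and C4, which bears one methyl group. The drawing puts the plus charge on N6 and the minus charge on C3. In partner B, C9 bears two methyl groups and C1 bears the cyanomethyl group. Two bonds form, C4-C9 and C3-C1, and N6, C3, C1, C9 and C4 make up the ring of the product. In that ring C4-N6 and C9-C1, both drawn double, drop to single bonds.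

From these structures alone, what comes next? The forecaster reasoned that the ylide would be a reactive dipole with no stabilising group on it. It judged the alkene to be unactivated, with the cyano group insulated by a methylene. The forecaster concluded that the barrier would depend mainly on the methyl groups at C9 and C4 and on the conjugation lost in the ylide. It expected C4-C9 to be the harder bond to make. C3-C1 should run ahead of it, since that bond would pair the two least substituted atoms. The forecaster pictured a reactive dipole and a strongly exothermic closure giving an early transition state with long forming bonds. It inferred one figure for the barrier and one length for each forming bond.

Now to the calculation, and to the energies. The setting, unless another is named: enthalpy, ωB97M-V/def2-TZVP//B3LYP-D3(BJ)/def2-SVP, the gas phase, with a barrier measured from the separated molecules. The ring closure carries a reaction energy that comes to -72.6 kcal/mol between the separate, relaxed molecules of the two sides, in enthalpy at ωB97M-V/def2-TZVP//B3LYP-D3(BJ)/def2-SVP in the gas phase. On the way there stands the saddle point, and the calculation has a 3.4 kcal/mol barrier above the complex of the two partners, in enthalpy at ωB97M-V/def2-TZVP//B3LYP-D3(BJ)/def2-SVP in the gas phase. Next comes a -1.0 kcal/mol barrier above the separated molecules, in enthalpy at ωB97M-V/def2-TZVP//B3LYP-D3(BJ)/def2-SVP in the gas phase. The blind forecast of 17.0 kcal/mol for the barrier in enthalpy above the separated molecules at ωB97M-V/def2-TZVP//B3LYP-D3(BJ)/def2-SVP in the gas phase was 18.0 kcal/mol too high. The minus sign means that the saddle point lies below the separated molecules, which first bind to a complex 4.4 kcal/mol below them.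

What does the saddle point ask of each molecule? Reaching it takes 4.5 kcal/mol of electronic energy to distort partner A into its transition-state shape at B3LYP-D3(BJ)/def2-SVP in the gas phase. Partner B needs 5.3 kcal/mol of electronic energy to distort partner B into its transition-state shape at B3LYP-D3(BJ)/def2-SVP in the gas phase. Set against these stands an electronic interaction energy of -14.9 kcal/mol between the two distorted partners at the transition state at B3LYP-D3(BJ)/def2-SVP in the gas phase.

Now the geometry of that saddle point. The optimised structure has a C3-C1 distance of 2.51 Å at the transition state. The forecast of 2.20 Å for C3-C1 was 0.31 Å too short. The other forming bond shows a C4-C9 distance of 2.56 Å. The forecast of 2.50 Å for C4-C9 was 0.06 Å too short, which counts as a hit. In the finished ring we read a C3-C1 distance of 1.54 Å at the product end of the path and a C4-C9 distance of 1.59 Å.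

How far have the bonds come, then? Charges are IAO charges and bond orders are Wiberg bond orders in the IAO basis, at B3LYP-D3(BJ)/def2-SVP. At the saddle point we find a bond order of 0.23 for C3-C1 at the transition state and a bond order of 0.20 for C4-C9. In the old framework we find a bond order of 1.34 for C4-N6, a bond order of 1.31 for C3-N6 and a bond order of 1.62 for C9-C1. Partner A has given up 0.14 e of charge at the transition state, and partner B has taken up 0.14 e of charge at the transition state. The two forming bonds have made 19% of their change in bond order on average at the transition state. The calculation also reports a synchronicity of 0.98 at the transition state. C3-C1 and C4-C9 are about equally far along at the transition state. The blind forecast that the transition state would be early holds: this is an early transition state.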